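Read the groups off this drawing, `O[C@H:7]1[C@H]2C[O:6][C@H:8]21>>O[CH2:7][C@H]1C[O+:6]=[C-:8]1`: a hydroxyl group and one hydrogen sit on C7, while O6 and H8 sit on C8. A carbon-hydrogen bond forms, a carbon-carbon bond breaks, a carbon-hydrogen bond breaks and a carbon-oxygen single bond becomes a double bond: this step and the other members of its class, steps that start from one molecule, taken from two public data sets and computed anew, share this pattern of bonds. For the class it counts which bonds change and which of them share an atom, nothing else in the molecule; no member has more than 10 non-hydrogen atoms.

What is the reactant? It is a bicyclic alcohol with five ring atoms. A three-membered ring of C7, C8 and one unlabelled carbon shares the bond between C8 and that carbon with a four-membered ring, which also holds a methylene carbon and O6. Where does H8 go? The C8-H8 bond breaks and the C7-H8 bond forms, which places H8 on C7. The C7-C8 bond breaks in the same step, and that opens the three-membered ring. The O6-C8 bond rises to a double bond. At the saddle point, C7, C8 and H8 form a three-membered ring of reacting atoms, and O6 lies outside it. What is new in the product? C7 now bears two hydrogens and the hydroxyl group, as a hydroxymethyl arm on the four-membered ring. C8 has two neighbours, O6 and the unlabelled carbon, and bears a formal negative charge, while O6 bears a formal positive charge.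

One level throughout, B3LYP-D3(BJ)/def2-SVP, gas phase, geometries and harmonic frequencies included; in this class one molecule passes through the saddle point; each barrier is taken from the minimum at the reactant end of the path. The energy that vibrations keep at absolute zero, the zero-point energy, differs between starting point and saddle point: that difference is added to the electronic barrier. With zero-point energy the barrier of this step reads 52.8 kcal/mol, in electronic energy 56.2 kcal/mol: they differ by the correction, -3.4 kcal/mol. -4.3 kcal/mol is the median correction over 199 of the class's steps, and -5.3 kcal/mol to -3.2 kcal/mol holds four in five of them; the step told here lies inside that range. An estimate for a further step of the class: its electronic barrier with 4.3 kcal/mol taken off, give or take 1.1 kcal/mol; at least four counted steps in five bear that out. Checked on this step itself: 51.9 kcal/mol from the rule, 52.8 kcal/mol from the calculation, a distance of 0.9 kcal/mol, inside the margin.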